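`CO[C:8]1=[C:6](OC(C)C)[CH2:3][S:4](=O)(=O)[CH2:9]1>>CO[C:8]([C:6](OC(C)C)=[CH2:3])=[CH2:9].O=[S:4]=O`

`CO[C:8]1=[C:6](Cl)[CH2:3][S:4](=O)(=O)[CH2:9]1>>CO[C:8]([C:6](Cl)=[CH2:3])=[CH2:9].O=[S:4]=O`

Taken from left to right as drawn, the one reaction is a cheletropic loss of sulfur dioxide from a 3-sulfolene to a diene and so is the other.

Single change between the two structures: the group on C6, an isopropoxy group in the isopropoxy member, a chlorine atom in the chloro member. On the left-hand side of each reaction stands one molecule, with a five-membered ring of four carbons and one sulfur, the sulfur carrying two oxygens. On the right-hand side stand two molecules: the open-chain diene, with the carbon chain C3, C6, C8, C9, and sulfur dioxide, which holds S4. Bond changes, the same in both members: C3-S4 breaks and C9-S4 breaks, which opens the ring. C3-C6 rises to a double bond, C8-C9 rises to a double bond, and C6-C8 drops to a single bond. Now the place of the changed group. On the left-hand side it sits on C6, an atom of C3-C6 and C6-C8, and next to C3, one of the two carbons bonded to S4. On the right-hand side it sits on C6 again, an inner carbon of the diene, next to the methylene end C3.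

Reaction energies are ranked with their signs, the more negative being the lower, and not ranked at 1.0 kcal/mol or less apart; the same structures, those optimised at B3LYP-D3(BJ)/def2-SVP, are used at both levels; the reaction energies compared are electronic ones, for the gas phase; for both members the reaction energy is taken between the separate, relaxed molecules of the two sides, right-hand side less left-hand side. The reaction energies at B3LYP-D3(BJ)/def2-SVP are 2.4 kcal/mol (the isopropoxy member) and 2.8 kcal/mol (the chloro member); the two differ by 0.4 kcal/mol: too close to call. The isopropoxy member's reaction energy at B3LYP-D3(BJ)/def2-TZVP amounts to 7.2 kcal/mol, the chloro member's to 8.6 kcal/mol; the difference comes to 1.4 kcal/mol, and the lower value belongs to the isopropoxy member. The difference, the chloro member's reaction energy less the isopropoxy member's, is itself a reaction energy: that of a formal exchange, the chloro member's reaction run forwards and the isopropoxy member's run backwards. The isopropoxy member's reaction energy shifts by +4.8 kcal/mol between B3LYP-D3(BJ)/def2-SVP and B3LYP-D3(BJ)/def2-TZVP; the chloro member's shifts by +5.8 kcal/mol: the difference goes from +0.4 kcal/mol to +1.4 kcal/mol, a change of 1.0 kcal/mol. From 293 reactions of this class 397 pairs were formed and counted: the median sizes are 4.3 kcal/mol for the shift of a reaction energy and 0.5 kcal/mol for the change of a difference; in eight pairs out of ten the change stays at 1.1 kcal/mol or less; a lower member is named at B3LYP-D3(BJ)/def2-SVP in 300 pairs; at B3LYP-D3(BJ)/def2-TZVP that member stays lower in 274, gives way in none, and the call is too close in 26; this pair was itself counted. If the pair is a new one of this class, estimate the difference at B3LYP-D3(BJ)/def2-TZVP by the one at B3LYP-D3(BJ)/def2-SVP; eight times out of ten the two lie within 1.1 kcal/mol; of the 300 ranked pairs the ranking survives in 274; single reaction energies are shifted at least twice as much, 4.3 kcal/mol against 0.5 kcal/mol in the median; the accuracy of either level is not what these counts test. For this pair the rule is off by 1.0 kcal/mol, a miss within the 1.1 kcal/mol that covers eight pairs in ten; the call is too close at B3LYP-D3(BJ)/def2-SVP; at B3LYP-D3(BJ)/def2-TZVP the lower reaction energy belongs to the isopropoxy member.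

How often such an estimate holds was counted on some computed cases of the class; for further cases it may hold less often.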